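Start with what hangs on the two reacting carbons. In `[H]/N=[C:7](/C)[NH2:6]`, C7 carries a methyl group, a doubly bonded imine nitrogen with its hydrogen, and the amino nitrogen N6. In `[H]/N=[CH:4]/[O:9]C`, C4 carries a hydrogen, a doubly bonded imine nitrogen with its hydrogen, and the oxygen O9 of a methoxy group. Written out with labels, the step is `[H]/N=[C:7](/C)[NH2:6].[H]/N=[CH:4]/[O:9]C>>[H]/N=[C:7](/C)[O:9]C.[H]/N=[CH:4]/[NH2:6]`. The amino group goes over from C7 to C4, and the methoxy group goes over from C4 to C7. The products are `[H]/N=[C:7](/C)[O:9]C` and `[H]/N=[CH:4]/[NH2:6]`. The methyl on C7, the hydrogen on C4 and both imine nitrogens stay where they are. C4-N6 and O9-C7 form, and C4-O9 and C7-N6 break. At the transition state the reacting atoms make up a ring of four atoms.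

From these structures one would expect a costly step. The forecaster reasoned that both carbons would be pushed toward tetrahedral at the same time. It expected both imine groups to be disturbed as well. The forecaster judged that the amino group should be the better nucleophile and that C4 should be the more electrophilic carbon. It reasoned that two nitrogens on C7 should make that carbon a poor electrophile. The forecaster expected attack of N6 on C4 to open the sequence. Only then would the oxygen move across to C7. The forecaster pictured O9 bridging both carbons, so that O9-C7 should be partly made before C4-O9 had substantially broken. It concluded that the nitrogen attack and the oxygen transfer would be separated in time, so that the path should run in two stages through one saddle point. The transition state was expected to sit about midway.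

Now to the calculation. Energies are given in electronic energy at B3LYP-D3(BJ)/def2-SVP in the gas phase, unless something else is named, and a barrier is counted from the complex of the two partners. By bond order is meant the Wiberg bond order in the IAO basis.

How do the four ring bonds stand on the climb? At 50% of the stretch of the path in which the bonds change the electronic energy at B3LYP-D3(BJ)/def2-SVP in the gas phase is 61.1 kcal/mol above the complex of the two partners, with C4-N6 at 1.51 Å (bond order 0.86), O9-C7 at 2.04 Å (0.25), C4-O9 at 1.93 Å (0.35), C7-N6 at 1.55 Å (0.81).

Where does the transition state lie on the path? The transition state comes at 55% of the stretch of the path in which the bonds change. On its position, the blind forecast that the transition state would be central holds: judged by how far the bond changes have come, the transition state is central. It is worth comparing the bonds at C4 with those at C7 at this point. At the transition state, C4-O9 and C4-N6 are about equally far along, and C7-N6 and O9-C7 are about equally far along at the transition state. Across the two carbons, at the transition state, C4-O9 is further along than C7-N6.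

How high is the transition state? The calculation arrives at a barrier in electronic energy above the complex of the two partners at B3LYP-D3(BJ)/def2-SVP in the gas phase that comes to 61.3 kcal/mol. Beside it stands a barrier in electronic energy above the complex of the two partners at ωB97M-V/def2-TZVP//B3LYP-D3(BJ)/def2-SVP in the gas phase that comes to 64.1 kcal/mol. The blind forecast of 45.0 kcal/mol for the barrier in electronic energy above the complex of the two partners at B3LYP-D3(BJ)/def2-SVP in the gas phase came out 16.3 kcal/mol too low.

Next come the two bonds at the oxygen, the ones that carry the methoxy group across. C4-O9 reaches half of its change at 36% of the stretch of the path in which the bonds change, and O9-C7 reaches half of its change at 67% of that stretch. The blind forecast that O9-C7 would change before C4-O9 along the path does not hold: along the path C4-O9 changes before O9-C7.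

The nitrogen N6 has two bonds of its own to look at. C4-N6 reaches half of its change at 26% of the stretch of the path in which the bonds change, and C7-N6 reaches half of its change at 66% of that stretch. Taken as a pair, along the path C4-N6 changes before C7-N6.

What about the two bonds at C7? Along the path C7-N6 and O9-C7 change together. As for the shape of the path, the blind forecast that the path would run in two stages does not hold: along the path the bonds change in one stage.

Past the transition state, the same four ring bonds are worth one more look. At 75% of the stretch of the path in which the bonds change the electronic energy at B3LYP-D3(BJ)/def2-SVP in the gas phase is 50.3 kcal/mol above the complex of the two partners, with C4-N6 at 1.43 Å (bond order 1.01), O9-C7 at 1.63 Å (0.70), C4-O9 at 2.22 Å (0.10), C7-N6 at 1.85 Å (0.39). At 75% of that stretch the path is not yet at its end: the energy there lies 57.1 kcal/mol above the minimum at the product end of the path. For the step as a whole the calculation has a reaction energy in electronic energy between the minima at the two ends of the path at B3LYP-D3(BJ)/def2-SVP in the gas phase that comes to -6.8 kcal/mol.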